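`C=C/[CH:5]=[C:7](/[CH:8]=C)[NH2:2]`

Which bonds have to be made and broken, and between which of the atoms C5, C7, C8 and N2, in `C=C/[CH:5]=[C:7](/[CH:8]=C)[NH2:2]>>C=C[CH:5]([CH:8]=C)[C-:7]=[NH2+:2]`?

A carbon-carbon bond forms, a carbon-carbon bond breaks, a carbon-nitrogen single bond becomes a double bond and a carbon-carbon double bond becomes a single bond: this pattern the step shares with the other members of its class, steps that start from one molecule, all from a public data set, all recomputed at one level. In the steps of one class the same bonds change and the same ones share an atom; the members have at most 10 non-hydrogen atoms.

What is the reactant? It is an open-chain triene of six carbons, in which three carbon-carbon double bonds alternate with two single bonds. The middle double bond joins C5 to C7. C5 bears one hydrogen and a vinyl group. C7 bears no hydrogen: its other two neighbours are N2, the nitrogen of an amino group, and C8. C8 bears one hydrogen and has a double bond to a methylene end.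

Where do the four changes fall? C8 is the atom shared by the two bonds that are made and broken: C7-C8 breaks and C5-C8 forms. C7 is the atom shared by the two bonds that change order: C5-C7 drops to a single bond and C7-N2 rises to a double bond. At the saddle point, C5, C7 and C8 form a three-membered ring, and N2 lies outside it.

What is new in the product? C5 now bears one hydrogen, two vinyl groups and C7. C7 has two neighbours, C5 and N2, and carries a formal negative charge. N2 keeps its two hydrogens and carries a formal positive charge, in a molecule that is neutral overall.

In this class one molecule passes through the saddle point; its barriers here are measured from the minimum at the reactant end of the path, at B3LYP-D3(BJ)/def2-SVP, on that level's own geometries and harmonic frequencies, the gas ideal at 1 atm, 298.15 K. Three terms lead from the electronic barrier to the free energy of activation: zero-point energy, thermal enthalpy, and minus the temperature times the entropy, each as a change. In free energy the barrier of this step reads 72.2 kcal/mol, in electronic energy 74.2 kcal/mol: they differ by the correction, -2.0 kcal/mol. 110 of this class's steps give a median correction of -1.6 kcal/mol; their middle four fifths span -2.5 kcal/mol to -0.8 kcal/mol; the step told here lies inside that range. To estimate a further step of this class, take 1.6 kcal/mol off its electronic barrier and expect to be within 0.9 kcal/mol, as for at least four in five counted steps. The rule's answer for this step is 72.6 kcal/mol, the calculated barrier 72.2 kcal/mol; they part by 0.4 kcal/mol: inside the margin.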